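I start with the ring in which the bonds change, and for that I need the drawing: `Clc1ccc([CH:8]=[N+:4]=[N-:3])cc1.C[C:2]#[C:7]c1ccoc1>>C[C:2]1=[C:7](c2ccoc2)[N:3]=[N:4][C@@H:8]1c1ccc(Cl)cc1`. The step drawn here, read from left to right, is a 1,3-dipolar cycloaddition of a diazo compound to an alkyne. The diazo carbon C8 carries a hydrogen and the chlorophenyl group. It is joined to N4, and N4 to the end nitrogen N3. The alkyne has C2 with the methyl group and C7 with the furan ring. At the saddle point the reacting atoms form a ring of five: C8, N4, N3, C7 and C2. I read the changes off the two sides. C8-C2 forms. N3-C7 forms. C8-N4 drops to a single bond. C2-C7 is drawn triple on the left and double on the right.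

Now the structures behind the numbers. The saddle point and the minima on both sides were optimised at B3LYP-D3(BJ)/def2-SVP in the gas phase. The levels B3LYP-D3(BJ)/def2-TZVP and ωB97M-V/def2-TZVP are single points on those same structures. Two questions stand open. What does each of these levels do to the barrier? How high is the barrier at each level? For the numbers to come, here the level is B3LYP-D3(BJ)/def2-SVP in the gas phase, energies are told in electronic energy and a barrier is measured from the separated molecules, save where something else is named.

I begin with the level that keeps the functional of the optimisation and swaps the basis set. With B3LYP-D3(BJ)/def2-SVP as the reference, B3LYP-D3(BJ)/def2-TZVP//B3LYP-D3(BJ)/def2-SVP gives a barrier, counted from the separated molecules, that is 2.6 kcal/mol higher, in electronic energy in the gas phase. Then I take the level that carries another functional on that same basis set. With B3LYP-D3(BJ)/def2-SVP as the reference, ωB97M-V/def2-TZVP//B3LYP-D3(BJ)/def2-SVP gives a barrier, counted from the separated molecules, that is 3.5 kcal/mol higher, in electronic energy in the gas phase. Now the barriers themselves, in that same order. Level after level on the same structures (the saddle point and the minima on both sides, from B3LYP-D3(BJ)/def2-SVP), the barrier in electronic energy above the separated molecules in the gas phase reads 15.0 kcal/mol at B3LYP-D3(BJ)/def2-SVP, 17.6 kcal/mol at B3LYP-D3(BJ)/def2-TZVP and 18.5 kcal/mol at ωB97M-V/def2-TZVP.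

One more question remains: what energy lies between the two sides of the drawn step? The calculation gives a -48.7 kcal/mol reaction energy between the separate, relaxed molecules of the two sides, in electronic energy at B3LYP-D3(BJ)/def2-SVP in the gas phase. In the computed series, the next entry is a -44.0 kcal/mol reaction energy between the separate, relaxed molecules of the two sides, in electronic energy at B3LYP-D3(BJ)/def2-TZVP//B3LYP-D3(BJ)/def2-SVP in the gas phase. The last entry, computed on the same structures, is a -53.0 kcal/mol reaction energy between the separate, relaxed molecules of the two sides, in electronic energy at ωB97M-V/def2-TZVP//B3LYP-D3(BJ)/def2-SVP in the gas phase.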